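Trust nothing that cannot be read off the structures, and start at the reactant end, where every bond is still as drawn: `CC[N+:5](=[CH2:6])[O-:3].CCC/[CH:1]=[CH:9]/C>>CCC[C@@H:1]1[O:3][N:5](CC)[CH2:6][C@H:9]1C`. The step drawn here, read from left to right, is a 1,3-dipolar cycloaddition of a nitrone to an alkene. Check the atoms one at a time. One partner, `CC[N+:5](=[CH2:6])[O-:3]`, has N5 doubly bonded to the methylene carbon C6 and singly bonded to O3, with an ethyl group on N5. N5 carries the positive formal charge and O3 the negative one. The other partner, `CCC/[CH:1]=[CH:9]/C`, has a double bond between C1 and C9, with a propyl group on C1 and a methyl group on C9. In the drawn product, `CCC[C@@H:1]1[O:3][N:5](CC)[CH2:6][C@H:9]1C`, O3 is bonded to C1 and C6 to C9, so a new ring closes through O3, N5, C6, C9 and C1, five atoms in all, and the formal charges are gone. Two bonds form, then: C6-C9 and O3-C1. C6-N5 drops to a single bond, and so does C9-C1.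

Nothing of height or distance can be read from a drawing, and a sceptic asks for both. The terms come ahead of the numbers. What follows is electronic energy at B3LYP-D3(BJ)/def2-SVP in the gas phase, with each barrier counted from the complex of the two partners, wherever nothing else is named. Bond orders are Wiberg bond orders in the IAO basis.

Two pairs of atoms need watching: C6 with C9, and O3 with C1. How far apart do they stand at the start of the stretch in which the bonds change? At 1% of the stretch of the path in which the bonds change, the electronic energy at B3LYP-D3(BJ)/def2-SVP in the gas phase is 4.8 kcal/mol above the complex of the two partners, with C6-C9 at 2.77 Å (bond order 0.05), O3-C1 at 2.56 Å (0.05).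

Where does the transition state lie? 48% of the stretch of the path in which the bonds change lies before the transition state. How far have the forming bonds C6-C9 and O3-C1 come at that point? Early or late is judged here by the bond orders: on average the two forming bonds have come 38% of their way at the transition state (early under 40%, late over 60%), which makes it early; the place on the way, in per cent of the stretch, is a second measure.

How high is that pass? The calculation finds a barrier of 14.5 kcal/mol at B3LYP-D3(BJ)/def2-SVP in the gas phase, in electronic energy, above the complex of the two partners. Next to it stands a barrier of 18.5 kcal/mol at ωB97M-V/def2-TZVP//B3LYP-D3(BJ)/def2-SVP in the gas phase, in electronic energy, above the complex of the two partners. The path runs in one stage. The transition state is endo, with the methyl group as reference, and the reacting atoms form a ring of five.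

Beyond the transition state, what do C6-C9 and O3-C1 show? At 75% of the stretch of the path in which the bonds change, the electronic energy at B3LYP-D3(BJ)/def2-SVP in the gas phase is 2.7 kcal/mol above the complex of the two partners, with C6-C9 at 1.77 Å (bond order 0.81), O3-C1 at 1.91 Å (0.64). From the point at 75% of that stretch the energy has 26.9 kcal/mol yet to fall to the minimum at the product end of the path. The step as a whole carries a -24.2 kcal/mol reaction energy at B3LYP-D3(BJ)/def2-SVP in the gas phase, in electronic energy, between the minima at the two ends of the path.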